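`[CH:6]#[N+:7][CH2-:3].C1CC1[CH:5]=[CH2:2]>>C1CC1[C@@H:5]1[CH:6]=[N:7][CH2:3][CH2:2]1`

`[CH:6]#[N+:7][CH2-:3].N#CC[CH:5]=[CH2:2]>>N#CC[C@H:5]1[CH:6]=[N:7][CH2:3][CH2:2]1`

Each of the two reactions drawn here, read from left to right, is a 1,3-dipolar cycloaddition of a nitrile ylide to an alkene.

Both the cyclopropyl member and the cyanomethyl member start from the same nitrile ylide, a three-atom chain with C6 at one end, N7 in the middle and the methylene carbon C3 at the other end. N7 carries the positive charge and C3 the negative one. The partner in each case is a terminal alkene, with C2 as its methylene end and C5 as the substituted carbon. Two bonds form, C6-C5 and C3-C2, and none breaks as drawn; C5-C2 drops to a single bond and C6-N7 from a triple to a double bond. The one change is the group on C5: a three-membered carbon ring in the cyclopropyl member, a methylene carrying a cyano group in the cyanomethyl member. In both, the group sits directly on an atom that gains a bond. The products are five-membered cyclic imines, with the ring made up of C5, C6, N7, C3 and C2 and a carbon-nitrogen double bond in it.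

A gap is called only where it is larger than 1.0 kcal/mol; the geometries come from the gas phase for both media; all barriers here are electronic energies from one level, B3LYP-D3(BJ)/def2-SVP; the two barriers have the same kind of zero: the separated molecules. In the gas phase the calculation gives 6.1 kcal/mol for the cyclopropyl member and 2.4 kcal/mol for the cyanomethyl member, a gap of 3.7 kcal/mol with the cyanomethyl member as the lower. In a conductor-like polarizable continuum model of toluene one finds a barrier of 7.5 kcal/mol for the cyclopropyl member and of 4.0 kcal/mol for the cyanomethyl member, a gap of 3.5 kcal/mol with the cyanomethyl member as the lower. From the gas phase to the conductor-like model of toluene the cyclopropyl member's barrier moves by +1.4 kcal/mol and the cyanomethyl member's by +1.6 kcal/mol; the cyanomethyl member's barrier less the cyclopropyl member's makes a gap of -3.7 kcal/mol before the change and of -3.5 kcal/mol after, a move of 0.2 kcal/mol. Taking the counted pairs of the class together, 84 pairs of 96 reactions, barriers move by 1.1 kcal/mol in the median, gaps by 0.3 kcal/mol, each taken without its sign; in eight of ten pairs the gap moves by 0.5 kcal/mol at most; of the 57 pairs with a called gap in the gas phase the order is the same in the conductor-like model of toluene for 55, the other way round for none and too close to call for 2; the class's count takes in this pair too. Should a further pair of this class come up, the gap in the gas phase stands for the gap in the conductor-like model of toluene, give or take 0.5 kcal/mol in eight cases of ten; the barriers themselves move at least twice as far: 1.1 kcal/mol in the median against 0.3 kcal/mol; none of these numbers says how accurate the continuum model is. With 0.2 kcal/mol, the move of this pair's gap lies within the allowance of 0.5 kcal/mol; and the order stands: the lower barrier is the cyanomethyl member's in the gas phase and in the conductor-like model of toluene.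

How often such an estimate holds was counted on some computed cases of the class; for further cases it may hold less often.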